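Bonds to make and break in `c1coc([C:6]2=[CH:4][C@@H:8]3O[C@H:1]2[CH:3]=[CH:7]3)n1>>o1[cH:1][cH:3][cH:7][cH:8]1.c1coc([C:6]#[CH:4])n1`: C1-C6 and C8-C4 break, and no new bond joins atoms that were apart. The step drawn here, read from left to right, is a retro-Diels-Alder loss of an alkyne from a 7-oxanorbornadiene to a furan.

Reactant first, for my own later reading: `[CH:7]1=[CH:3][C@@H:1]2O[C@H:8]1[CH:4]=[C:6]2c1ncco1` is a bicycle with C1 and C8 as its two bridgeheads, each carrying one hydrogen. Three bridges span those two carbons. The shortest is the single ring oxygen, bonded directly to C1 and to C8. The second is the pair C3 and C7, drawn with a double bond between them and one hydrogen on each, with C3 bonded to C1 and C7 bonded to C8. The third is the pair C6 and C4, also drawn with a double bond between them, with C6 bonded to C1 and C4 bonded to C8. Counting the drawn rings: one six-membered all-carbon ring and two five-membered rings that share the oxygen.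

The reacting atoms carry one substituent between them. C6 bears an oxazole ring, attached through the ring carbon that stands between the oxazole oxygen and nitrogen, and C4 bears a hydrogen.

Now the changes. C4-C6 rises to a triple bond, and that pair leaves as `[CH:4]#[C:6]c1ncco1`, with the hydrogen still on C4 and the oxazole ring still on C6. The other product is `[cH:7]1[cH:3][cH:1]o[cH:8]1`, a newly aromatic five-membered ring of the oxygen, C1, C3, C7 and C8: C1-C3 and C7-C8 each rise to a double bond, and C3-C7 drops to a single bond.

Electronic energies in the gas phase, barriers from the reactant at its lowest located minimum; both levels on geometries from B3LYP-D3(BJ)/def2-SVP. At M06-2X/def2-TZVP this step's barrier is 37.7 kcal/mol, at ωB97M-V/def2-TZVP 41.3 kcal/mol: a move by +3.6 kcal/mol. In its class, 193 steps computed alike, the same change comes to +3.8 kcal/mol in the median and to between +3.3 kcal/mol and +4.4 kcal/mol in eight of ten: this step lies inside that span. For a next step of this class computed alike: add the class's median to the barrier at M06-2X/def2-TZVP and allow for 0.6 kcal/mol: in eight of ten or more of these steps the sum lay that near the barrier at ωB97M-V/def2-TZVP. For this step too the sum came within the allowance: 41.5 kcal/mol, 0.2 kcal/mol from its barrier at ωB97M-V/def2-TZVP; without the median added the miss is 3.6 kcal/mol; this step is itself among the 193 steps counted.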